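Student: Which bonds change in `C/[C:4]([CH3:8])=[C:1](\c1c(F)c(F)c(F)c(F)c1F)[CH:2]=[O:3]>>C[C:4](=[CH2:8])/[C:1](c1c(F)c(F)c(F)c(F)c1F)=[CH:2]\[OH:3]`, and how high is the barrier?

Tutor: H8-O3 has to be made and H8-C8 has to be broken; those are the two bonds at stake. As drawn, from left to right, this step is a [1,5] sigmatropic shift of hydrogen from a methyl group, cis to the carbonyl group, to the oxygen of an enone or enal, giving a dienol. The reactant is an aldehyde: C2 carries one hydrogen and a double bond to O3. C2 is bonded to C1, and C1 is joined by a double bond to C4. C1 also bears a pentafluorophenyl group, a benzene ring with five fluorine atoms and one bond to C1. C4 bears two methyl groups: the one built on C8, which holds H8, and a second one with no label. Five atoms stand in a row along the chain: C8, C4, C1, C2 and O3. H8 passes from C8, at one end of that row, to O3, at the other. Along the row, C8-C4 rises to a double bond, C4-C1 drops to a single bond, C1-C2 rises to a double bond and C2-O3 drops to a single bond. In the product, C8 is a terminal methylene carbon with two hydrogens, and O3 is the oxygen of a hydroxyl group that holds the former H8. The two carbon-carbon double bonds, C8-C4 and C1-C2, are linked through C4-C1. Across C1-C2, O3 is drawn cis to C4. Both molecules are neutral as drawn, and no atom carries a formal charge.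

The geometries are those optimised in the gas phase, and a solvent model enters by single-point energies on them; every barrier here is an electronic energy at B3LYP-D3(BJ)/def2-SVP; as its zero a barrier has the reactant at its lowest located minimum. This step's barrier is 25.7 kcal/mol in the gas phase and 26.8 kcal/mol in a conductor-like polarizable continuum model of acetonitrile; the shift with the change of medium is +1.1 kcal/mol. Across the 169 steps counted in this class, the median shift of the barrier is +1.1 kcal/mol; eight of ten lie between +0.7 kcal/mol and +1.5 kcal/mol; this step, itself counted, lies within that span. If a further step of this class is in question, its barrier in the gas phase plus 1.1 kcal/mol stands for the one in the conductor-like model of acetonitrile, plus or minus 0.4 kcal/mol, the farthest that the span runs from its median; the margin tells how well the one medium's barrier can stand in for the other's, nothing on the continuum model's accuracy. Put to this step, the rule gives 25.7 kcal/mol plus 1.1 kcal/mol, or 26.8 kcal/mol: to the tenth the barrier computed in the conductor-like model of acetonitrile; with nothing added the gap would be 1.1 kcal/mol.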